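Which bonds are made and broken in the step `C/[N:5]=[C:9](C)/[C:6](C)=[CH:8]\O>>C[N:5]1[C@@H:8](O)[C:6](C)=[C:9]1C`, and how high is its barrier? Its class: steps of two public data sets, computed anew, in which bonds between the same elements form, break and change their order in the same pattern. One bond has to be made, C8-N5, and the other three changes are changes of order on bonds that stay in place between the same atoms. C9-N5 drops to a single bond. C6-C8 drops to a single bond. C9-C6 rises to a double bond. The reactant is a neutral open chain whose four reacting atoms run in the sequence N5, C9, C6, C8. Its double bonds lie between N5 and C9 and between C6 and C8, and the single bond C9-C6 links them, so the molecule is an imine at one end and an enol at the other. N5 carries a methyl group, C9 carries a methyl group, and C6 carries a methyl group. C8, the other end of the chain, carries one hydrogen and a hydroxyl group. The drawing fixes the geometry of both double bonds of the reactant. N5 and C8 stand at the two ends of the chain, so C8-N5 closes a ring. No hydrogen changes its atom in this step, and each methyl group and the hydroxyl group stay where they are drawn. At the saddle point the reacting atoms form a ring of four atoms. The product holds a new four-membered ring, with its double bond between C6 and C9, N5 bearing single bonds to C8, C9 and its methyl group, and C8 now a stereocentre that bears hydrogen, hydroxyl, N5 and C6. The drawing of the product gives one definite configuration at C8. Geometries from B3LYP-D3(BJ)/def2-SVP; on them electronic energies in the gas phase, barriers from the minimum at the reactant end of the path. At B3LYP/def2-SVP this step's barrier is 39.7 kcal/mol, at B3LYP-D3(BJ)/def2-SVP 39.5 kcal/mol: a move by -0.2 kcal/mol. In its class, 261 steps computed alike, the same change comes to -0.1 kcal/mol in the median and to between -0.7 kcal/mol and +0.4 kcal/mol in eight of ten: this step lies inside that span. A small median move, -0.1 kcal/mol: what counts on a next step of this class computed alike is the allowance, 0.6 kcal/mol around the barrier at B3LYP/def2-SVP with the median added: it held in eight of ten or more of these steps. On this step itself 39.7 kcal/mol with the median added gives 39.6 kcal/mol, 0.1 kcal/mol from the 39.5 kcal/mol at B3LYP-D3(BJ)/def2-SVP: within that allowance; taken as it is, the barrier at B3LYP/def2-SVP misses that at B3LYP-D3(BJ)/def2-SVP by 0.2 kcal/mol; this step is itself among the 261 steps counted.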